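Start with the groups that sit on the reacting atoms in this reaction: `FC(F)(F)O/[CH:8]=[CH:6]/[CH2:4][SiH3:7]>>FC(F)(F)O[C@H:8]([CH:6]=[CH2:4])[SiH3:7]`. As drawn, from left to right, this step is a 1,3-silyl shift of an allylsilane. What do you see on the left? The reactant has a chain of three carbons, C8, C6 and C4, with a double bond between C8 and C6, drawn trans. At one end, C8 carries a hydrogen and an oxygen, and that oxygen carries a trifluoromethyl group. At the other end, C4 is a methylene carbon with two hydrogens, and it bears the silyl group. The middle carbon, C6, carries one hydrogen. And the silicon? Si7 has three hydrogens and its bond to C4, and the three hydrogens stay on it from left to right.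

Which bonds change? Read the two sides against each other. Si7-C4 breaks and Si7-C8 forms, so the silyl group passes from one end of the chain to the other. C4-C6 rises to a double bond, and C6-C8 drops to a single bond. The oxygen stays on C8, and its trifluoromethyl group stays on the oxygen. No ring forms or opens anywhere in the drawn molecules.

What is new in the product? C8 now bears the silyl group beside the oxygen, its hydrogen and C6, which makes it a stereocentre, drawn with one definite configuration, and C4 has become the terminal methylene of a vinyl group.

Electronic energies in the gas phase, barriers from the reactant at its lowest located minimum; both levels on geometries from B3LYP-D3(BJ)/def2-SVP. 55.2 kcal/mol at B3LYP/def2-SVP, 53.7 kcal/mol at B3LYP-D3(BJ)/def2-SVP: this step's barrier moves by -1.5 kcal/mol between the two. Over 138 steps of the class, computed alike, that change has a median of -1.6 kcal/mol; its middle eight tenths run from -2.6 kcal/mol to -0.4 kcal/mol: this step lies inside that span. What to allow for on a next step of this class computed alike: 1.2 kcal/mol around the barrier at B3LYP/def2-SVP with the class's median added, as in eight of ten or more of these steps. For this step too the sum came within the allowance: 53.6 kcal/mol, 0.1 kcal/mol from its barrier at B3LYP-D3(BJ)/def2-SVP; taken as it is, the barrier at B3LYP/def2-SVP misses that at B3LYP-D3(BJ)/def2-SVP by 1.5 kcal/mol; this step is one of the 138 steps counted.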